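Here is the step on the board: `[RhH2+:6]<-1<-2(<-[CH:3]([C@](CC[C@@H](Br)C(Cl)(C)C)(Cl)CBr)=[CH2:4]1)(<-[OH]C)<-[P:5](C)(CCC[P:2]2(C)C)C>>[RhH+:6]<-1([C@@H:3]([C@](CBr)(CC[C@@H](Br)C(C)(Cl)C)Cl)[CH3:4])(<-[OH]C)<-[P:2](C)(CCC[P:5]1(C)C)C` We begin at the far end of the chain, where one carbon carries chlorine and two methyl groups. Next comes a carbon with bromine, then two methylene groups, then a quaternary carbon with chlorine and a bromomethyl group. That carbon holds C3, and the double bond C3-C4 lies side-on on Rh6, where we arrive at H6 and another hydrogen. The ligands of Rh6 at the start include bis(dimethylphosphino)propane and methanol. The complex holds a single positive charge in all, with no counterion. The alkene starts lined up with the bond from Rh6 to H6, so no turn is in the barrier. The step is an insertion of an alkene into one rhodium-hydrogen bond of a cationic dihydride. C4-H6 forms while Rh6-H6 and Rh6-C4 turn into an agostic contact. Though it is not drawn, at the end H6 and C4 are still held by Rh6, an agostic contact. The source of geometries and energies is the neural network potential OrbMol v2.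

The forecaster saw the kind of step, the drawing and a short note on the start, and no number. It reasoned that the alkene was already aligned, that the cationic metal was electron-poor and its hydride mobile, and that the flexible chelate and weakly donating methanol offered little hindrance, all pointing to a small intrinsic barrier. Its main penalty was the quaternary carbon on C3, which it took to crowd the metal as C3 moved in and became a true sigma bond, pushing the barrier up a little. It then weighed the trade of a metal-hydrogen bond and an alkene pi bond for a carbon-hydrogen bond and a metal-carbon sigma bond, and noted that this left an open site on the metal. That site, it supposed, could be partly repaid by an agostic contact from the new methyl group or by a neighbouring halogen lone pair, while the bulky secondary alkyl weakened the metal-carbon bond, and it settled on a moderately downhill step. At the saddle it pictured H6 still strongly bridged in an early-to-middle transition state, with Rh6-H6 stretched only part of the way.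

Now we turn to the calculation. OrbMol v2 was fitted to ωB97M-V/def2-TZVPD; a small network trained at this level on similar steps corrected its electronic energies. We put the energies on the board first. Barriers start from the starting minimum, as gas-phase electronic energy. We find a saddle point 1.8 kcal/mol above the start. The barrier is that of one starting conformer. On the barrier the forecaster offered 8.0 kcal/mol, which is 6.2 kcal/mol too high. We also write down a barrier of 7.5 kcal/mol for the way back. In one direction, forward or back, the barrier is near the error of the method. The second minimum sits 5.7 kcal/mol below the first. The forecast of -7.0 kcal/mol for end minus start turned out 1.3 kcal/mol too low. Zero-point energy is left out of the electronic energies, while a hydrogen moves in this step. Forms with the ligands rearranged were not computed.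

Next we read the geometry, walking around the metal. In the starting form Rh6-H6 is 1.57 Å, at the top of the barrier 1.61 Å, in the final form 1.86 Å. For Rh6-H6 at the saddle the guess stood at 1.68 Å, 0.07 Å too long. The saddle-point length of C4-H6 is left out, as the method fixes it less well. In the final form C4-H6 is 1.17 Å. Rh6-C4 measures 2.23 Å at the top of the barrier, against 2.24 Å in the starting form and 2.34 Å in the final form. C3-C4 runs from 1.39 Å in the starting form to 1.42 Å at the top of the barrier and to 1.51 Å in the final form. Rh6-C3 moves from 2.18 Å at the top of the barrier to 2.09 Å in the final form. Rh6-P2 runs from 2.39 Å in the starting form to 2.34 Å at the top of the barrier and to 2.24 Å in the final form. Rh6-P5 goes from 2.28 Å in the starting form to 2.32 Å at the top of the barrier and to 2.37 Å in the final form. At the top of the barrier the angle C3-Rh6-H6 comes to about 85°; it is about 95° in the starting form and 69° in the final form.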